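`CCCc1cc[c:7]([N:2]=[N+:9]=[N-:4])[n:5]c1`

Notes to self, one ring closure, one saddle point, several levels. Start with the drawing. C7 is a carbon of the six-membered ring and carries the azide group, attached through N2, with N9 in the middle and N4 at the free end. As drawn, N9 bears the formal positive charge and N4 the formal negative one. N5 is the ring nitrogen bonded directly to C7. The propyl group stands on the ring carbon across from C7, bonded to neither C7 nor N5.

The step as drawn: `CCCc1cc[c:7]([N:2]=[N+:9]=[N-:4])[n:5]c1>>CCCc1cc[c:7]2[n:2][n:9][n:4][n:5]2c1`. As drawn, from left to right, this step is an azide-tetrazole ring closure. N5-N4 is the new bond. The product has a five-membered ring fused to the six-membered one, and that new ring holds four nitrogens and one carbon.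

Open questions for this step: how high is the saddle point, how much does that number differ from level to level, and which sign does the reaction energy take at each level?

The saddle point and the minima on both sides were optimised at B3LYP-D3(BJ)/def2-SVP in gas phase, and every other level below is a single point on those structures. Barriers are counted from the reactant at its lowest located minimum; unless something else is named they are given in electronic energy, in the gas phase, at B3LYP-D3(BJ)/def2-SVP. For the ring closure, the calculation gives a barrier of 20.6 kcal/mol in electronic energy above the reactant at its lowest located minimum at B3LYP-D3(BJ)/def2-SVP in the gas phase. The step as a whole comes with a reaction energy in electronic energy between the separate, relaxed molecules of the two sides at B3LYP-D3(BJ)/def2-SVP in the gas phase that comes to 0.7 kcal/mol.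

Take B3LYP/6-31G(d) next, as a single point. What does the barrier come to there? This calculation yields a barrier of 17.7 kcal/mol in electronic energy above the reactant at its lowest located minimum at B3LYP/6-31G(d)//B3LYP-D3(BJ)/def2-SVP in the gas phase. For the two sides of the step it has a reaction energy in electronic energy between the separate, relaxed molecules of the two sides at B3LYP/6-31G(d)//B3LYP-D3(BJ)/def2-SVP in the gas phase that comes to -1.9 kcal/mol. Set against B3LYP-D3(BJ)/def2-SVP, B3LYP/6-31G(d)//B3LYP-D3(BJ)/def2-SVP lowers the barrier, counted from the reactant at its lowest located minimum, by 2.8 kcal/mol, both in electronic energy in the gas phase.

Then comes M06-2X/def2-TZVP, again as a single point. What are the same two quantities there? The barrier entry is a barrier of 23.5 kcal/mol in electronic energy above the reactant at its lowest located minimum at M06-2X/def2-TZVP//B3LYP-D3(BJ)/def2-SVP in the gas phase. Alongside it stands a reaction energy in electronic energy between the separate, relaxed molecules of the two sides at M06-2X/def2-TZVP//B3LYP-D3(BJ)/def2-SVP in the gas phase that comes to -2.9 kcal/mol. Set against B3LYP-D3(BJ)/def2-SVP, M06-2X/def2-TZVP//B3LYP-D3(BJ)/def2-SVP raises the barrier, counted from the reactant at its lowest located minimum, by 2.9 kcal/mol, both in electronic energy in the gas phase.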